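Let us start with what stands on the board: `C[S:7]Cc1c(F)c(F)c(F)c(F)c1F.COC(=O)[CH2:1][Cl:9]>>COC(=O)[CH2:1][S@@+:7](C)Cc1c(F)c(F)c(F)c(F)c1F.[Cl-:9]`. As drawn, from left to right, this step is a bimolecular alkylation of a sulfide by an alkyl halide to a sulfonium salt. Partner A is `C[S:7]Cc1c(F)c(F)c(F)c(F)c1F`, which bears S7, and partner B is `COC(=O)[CH2:1][Cl:9]`, which bears C1 and Cl9.

The forecaster reasoned at once that the five fluorines on the ring would pull density off S7 through the benzylic methylene, and that this sulfur would be a weaker nucleophile than in a simple dialkyl sulfide. The forecaster argued that the carbonyl next to C1 should help the substitution and that C1 should be open to attack. It reasoned that chloride would be a reasonable leaving group. The forecaster expected the polar medium to ease the separation of charge on the way to the ions. The forecaster reasoned that two neutral molecules giving two ions would shift the transition state toward the product side. It reasoned that the carbonyl would keep that shift from going very far. The forecaster concluded that the transition state should lie in the central range. It guessed a figure for the barrier above the complex of the two partners. It also guessed one length for each of the two reacting bonds at the transition state.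

Now we take the calculation one question at a time, geometry before energy. The saddle point we reach has a single imaginary frequency of 425i cm-1, and the path runs in one stage.

For the bond that forms, the computed structures give S7-C1 at 1.82 Å at the product end of the path and S7-C1 at 2.42 Å at the transition state. The forecast of 2.45 Å for S7-C1 came out 0.03 Å too long, which counts as a hit.

For the bond that breaks, the optimised structures give C1-Cl9 at 1.82 Å at the reactant end of the path and C1-Cl9 at 2.36 Å at the transition state. The forecast of 2.35 Å for C1-Cl9 came out 0.01 Å too short, which counts as a hit.

Let us look at the motion across the saddle point: S7-C1 makes up 50% of the stretching of the two forming and breaking bonds in the imaginary mode, and C1-Cl9 makes up 50% of the stretching of the two forming and breaking bonds in the imaginary mode.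

Next we want bond orders, and the bond orders are of Wiberg's kind, in the IAO basis, at B3LYP-D3(BJ)/ma-def2-SVP (with p functions on hydrogen). At the saddle point we read S7-C1 with a bond order of 0.42 at the transition state and C1-Cl9 with a bond order of 0.43. Set against the two ends of the path, S7-C1 has covered 43% of the way to its product bond order, and C1-Cl9 has covered 56% of the way to its product bond order. The two forming and breaking bonds have made 50% of their change in bond order on average. The blind forecast that the transition state would be central holds: this is a central transition state.

We turn to the frontier orbitals of the two molecules on their own. Between the two partners, the gap from the HOMO of partner A to the LUMO of partner B at B3LYP-D3(BJ)/ma-def2-SVP (with p functions on hydrogen), 5.9 eV, is smaller than the gap from the HOMO of partner B to the LUMO of partner A at B3LYP-D3(BJ)/ma-def2-SVP (with p functions on hydrogen), 6.8 eV.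

Energies come next, and we fix the convention on the board: unless something else is named, an energy here is an electronic energy at M06-2X/def2-TZVP on geometries from B3LYP-D3(BJ)/ma-def2-SVP (with p functions on hydrogen) in a conductor-like polarizable continuum model of acetonitrile, and a barrier is counted from the complex of the two partners; the geometries were optimised in that medium too. We ask first what it costs to bend each partner into its saddle-point shape. Here the electronic distortion energy of partner A at B3LYP-D3(BJ)/ma-def2-SVP (with p functions on hydrogen) in a conductor-like polarizable continuum model of acetonitrile, 2.0 kcal/mol, is smaller than that of partner B, 28.2 kcal/mol. We then bring in what the two distorted partners do for each other, and the bookkeeping closes: the 2.0 kcal/mol of electronic energy to distort partner A, the 28.2 kcal/mol of electronic energy to distort partner B and the electronic interaction energy of -18.9 kcal/mol between them add up to the barrier of 11.3 kcal/mol in electronic energy above the separated molecules at B3LYP-D3(BJ)/ma-def2-SVP (with p functions on hydrogen) in a conductor-like polarizable continuum model of acetonitrile. Beside it we write a barrier of 15.1 kcal/mol in electronic energy above the complex of the two partners at B3LYP-D3(BJ)/ma-def2-SVP (with p functions on hydrogen) in a conductor-like polarizable continuum model of acetonitrile. One caution: in a basis of this size each partner borrows the other's basis functions once the two are close, which lowers the complex and the transition state by a few kcal/mol against the separated molecules (basis-set superposition).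

The medium deserves a line of its own on the board. Here going from the gas phase to a conductor-like polarizable continuum model of acetonitrile at B3LYP-D3(BJ)/ma-def2-SVP (with p functions on hydrogen), both on the geometries optimised in a conductor-like polarizable continuum model of acetonitrile, in electronic energy, lowers the barrier, counted from the separated molecules, by 8.6 kcal/mol.

We also want the balance of the whole step. For that the calculation has a reaction energy in electronic energy between the minima at the two ends of the path at M06-2X/def2-TZVP//B3LYP-D3(BJ)/ma-def2-SVP (with p functions on hydrogen) in a conductor-like polarizable continuum model of acetonitrile that comes to -1.6 kcal/mol.

That leaves the height of the climb, and we write down a barrier of 23.5 kcal/mol in electronic energy above the complex of the two partners at M06-2X/def2-TZVP//B3LYP-D3(BJ)/ma-def2-SVP (with p functions on hydrogen) in a conductor-like polarizable continuum model of acetonitrile. The blind forecast of 22.0 kcal/mol for the barrier in electronic energy above the complex of the two partners at M06-2X/def2-TZVP//B3LYP-D3(BJ)/ma-def2-SVP (with p functions on hydrogen) in a conductor-like polarizable continuum model of acetonitrile came out 1.5 kcal/mol too low, which counts as a hit.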